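`C=[CH:4][C:2](N)(OC)[N:6]=[C:7]=O`

The forecaster thought first of a shift of the vinyl carbon C4 across a single bridging atom. That much can be read from the drawn structures. In the reactant `C=[CH:4][C:2](N)(OC)[N:6]=[C:7]=O`, C4 is bonded to C2, a saturated carbon that also bears an amino group, a methoxy group and the nitrogen N6 of an isocyanate group. In the product `C=[CH:4][C:7](=O)/[N:6]=[C:2](\N)OC`, C4 is bonded to C7, the former isocyanate carbon, which now belongs to a carbonyl group next to the vinyl unit. C2-C4 breaks and C7-C4 forms. N6 stays attached to both carbons throughout, so the reacting atoms C2, N6, C7 and C4 close a ring of four atoms at the transition state.

The forecaster reasoned that such a migration should be demanding in itself, because the migrating carbon could not keep strong bonding to both partners at once. It reasoned further that the substituents should reduce the cost. In the forecaster's view, the amino and methoxy groups would stabilise positive character developing on C2 as its bond to C4 stretched, while C4 would take on negative character. The forecaster pictured the isocyanate carbon as a good receiver for that negative character, with the excess expected to spread onto the oxygen. Weighing the four-centre arrangement against this assistance, the forecaster concluded that the barrier should come out at an intermediate height. On geometry, the forecaster argued that the nitrogen bridge and the ring would keep both partial bonds at like extension, with the breaking bond expected to be slightly the longer of the two. The forecaster judged that the transition state would be central, although it expected the reaction to release energy.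

The geometry comes first. In the optimised minimum the bond to be given up is an ordinary single bond, C2-C4 at 1.53 Å at the reactant end of the path. At the saddle point the calculation finds C2-C4 at 1.98 Å at the transition state. On this distance, the forecast of 2.10 Å for C2-C4 was 0.12 Å too long, which counts as a hit. The new bond appears in the same structure as C7-C4 at 1.92 Å, and its final value is C7-C4 at 1.49 Å at the product end of the path. The blind forecast of 2.05 Å for C7-C4 at the transition state was 0.13 Å too long, which counts as a hit. For the two partial bonds side by side, C7-C4 at the transition state, 1.92 Å, is shorter than C2-C4, 1.98 Å.

How far each bond has come is a question of bond orders, and a convention is needed: the bond orders are of Wiberg's kind, in the IAO basis and the charges are IAO charges, at B3LYP-D3(BJ)/def2-SVP. The saddle point has C7-C4 with a bond order of 0.43 at the transition state and C2-C4 with a bond order of 0.42. The two bonds of the nitrogen bridge appear there as C2-N6 with a bond order of 1.04 and C7-N6 with a bond order of 1.52. Expressed as progress, C7-C4 stands at 41% of its change in bond order, and C2-C4 stands at 56% of its change in bond order. The computed path has a synchronicity of 0.84 at the transition state, and along the path the bonds change in one stage. For the pair as a whole, on average the two forming and breaking bonds stand at 49% of their change in bond order at the transition state. As to where the saddle point lies between the two minima, the blind forecast that the transition state would be central holds: this is a central transition state.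

The energies remain, and they too need a convention: unless something else is named, an energy here is an electronic energy at ωB97M-V/def2-TZVP on geometries from B3LYP-D3(BJ)/def2-SVP in the gas phase, and a barrier is counted from the minimum at the reactant end of the path. The two ends of the path are related by a reaction energy in electronic energy between the minima at the two ends of the path at ωB97M-V/def2-TZVP//B3LYP-D3(BJ)/def2-SVP in the gas phase that comes to -21.7 kcal/mol. For the climb to the four-membered saddle point the computation yields a barrier of 53.3 kcal/mol in electronic energy above the minimum at the reactant end of the path at ωB97M-V/def2-TZVP//B3LYP-D3(BJ)/def2-SVP in the gas phase. Set against that value, the blind forecast of 28.0 kcal/mol for the barrier in electronic energy above the minimum at the reactant end of the path at ωB97M-V/def2-TZVP//B3LYP-D3(BJ)/def2-SVP in the gas phase was 25.3 kcal/mol too low.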